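In `C/[C:7]([C:8]#N)=[CH:2]/[N:3](C)C>>C[N:3](C)[C:8]#N.C[C:7]#[CH:2]`, which bonds have to be made and broken, with N3-C8, C7-C8 and N3-C2 in view, and how high is the barrier of that step?

The class of this step gathers steps that start from one molecule, drawn from a public data set and recomputed at one level, in each of which, as here, a carbon-nitrogen bond forms, a carbon-carbon bond breaks, a carbon-nitrogen bond breaks and a carbon-carbon double bond becomes a triple bond. The sorting looks at the changing bonds and at which of them share an atom, at nothing beyond in the molecule; the members hold up to 10 non-hydrogen atoms.

Let us take those bonds from the drawing, one at a time. N3-C8 is the new bond. C7-C8 breaks, N3-C2 breaks, and C7-C2, a double bond in the reactant, rises to a triple bond.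

Now look at what carries these bonds. The reactant is one molecule, with its double bond between C7 and C2. C7 carries a methyl group and the cyano group, whose carbon is C8. C2 carries one hydrogen and the dimethylamino group, whose nitrogen is N3. That nitrogen bears two methyl groups and has no bond to C8 in the reactant. As drawn, C8 and N3 stand on the same side of the double bond, and the methyl group on C7 stands opposite N3. At the saddle point, the reacting atoms N3, C8, C7 and C2 form a ring of four atoms.

Two molecules come out. In one, N3 bears its two methyl groups and the new bond to C8, and the cyano group now sits on nitrogen. The other is propyne, where the new triple bond joins C7, with its methyl group, to C2, with its hydrogen.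

The two barriers are taken from the minimum at the reactant end of the path; one level serves throughout, B3LYP-D3(BJ)/def2-SVP, for geometries and harmonic frequencies too; free energies are for an ideal gas at 1 atm, 298.15 K; in this class one molecule passes through the saddle point. From electronic to Gibbs free energy a barrier adds three changes: zero-point energy, thermal enthalpy, and entropy times minus the temperature. In electronic energy the barrier is 95.8 kcal/mol, in free energy 92.5 kcal/mol: this step's correction comes to -3.3 kcal/mol. 50 steps of the class are counted: their median correction is -2.6 kcal/mol, and four of five run from -4.0 kcal/mol to -1.3 kcal/mol; this step's correction lies inside that range. With 2.6 kcal/mol taken off, the electronic barrier met the barrier in free energy within 1.4 kcal/mol in at least four of five counted steps; the same serves for a further step of the class. Tried on this step: 95.8 kcal/mol with 2.6 kcal/mol taken off comes to 93.2 kcal/mol; the calculation gives 92.5 kcal/mol: 0.7 kcal/mol off, inside the margin.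

How often such an estimate holds was counted on some computed cases of the class; for further cases it may hold less often.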